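The reactant `CC(=O)[C-:9]([N+:8](CC(C)C)=[CH2:2])[C:4](C)=[O:7]` carries two acetyl groups on its carbon C9, which bears a formal negative charge, while N8 bears a formal positive charge, an isobutyl group and a double bond to the methylene end C2. The product side is `CC(=O)[C:9]1=[C:4](C)[O:7][CH2:2][N:8]1CC(C)C`.

As drawn, from left to right, this step is a ring closure of an acyl azomethine ylide to a 4-oxazoline.

Of the two acetyl groups, the reacting one has its carbonyl carbon at C4 and its oxygen at O7, with a methyl group on C4. One bond is new on the product side: C2-O7 forms, and it joins the methylene carbon to that carbonyl oxygen. No atom departs, and as drawn no pair of bonded atoms comes apart. N8-C2 drops to a single bond, and C4-O7 drops to a single bond. C9-C4 rises to a double bond, which places the alkene between the acetyl-bearing carbon C9 and the methyl-bearing carbon C4. The formal charges on C9 and N8 have no counterpart in the product, which is drawn neutral at every atom. The product's ring is five-membered and holds three carbons, one oxygen and one nitrogen.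

Both reaction energies are taken between the reactant and the product, each at its lowest located minimum, the reactant side's energy being taken off the product side's; geometries, harmonic frequencies and energies are all computed at B3LYP-D3(BJ)/def2-SVP in the gas phase; in this class one molecule becomes another; each species counts as an ideal gas at 1 atm, 298.15 K; what is called the entropy term is minus the temperature times the change of entropy: plus where entropy is lost, minus where it is gained. The electronic reaction energy of this step, -10.6 kcal/mol, becomes -9.8 kcal/mol in free energy: the correction amounts to +0.8 kcal/mol. +0.3 kcal/mol is the entropy term by itself: with the count of molecules unchanged, translation carries over and rotation nearly so; zero-point energy and thermal enthalpy make up the other +0.5 kcal/mol of the correction. For the 17,607 computed steps of whatever class in which one molecule becomes another, the largest with 26 non-hydrogen atoms, +0.1 kcal/mol is the median correction, and from -1.6 kcal/mol to +3.1 kcal/mol lie four in five; where no class is known, the rule by the count of molecules adds nothing to the electronic reaction energy; keep a margin of 3.0 kcal/mol. Counting this class alone, 55 steps give a median correction of +1.3 kcal/mol, four in five between +0.8 kcal/mol and +1.8 kcal/mol; this step's own correction lies at the lower end of that range. For a further step of the class: add 1.3 kcal/mol to its electronic reaction energy to obtain the one in free energy; margin 0.5 kcal/mol (how far that range reaches from its median: at least four in five of the counted steps stay within that margin); what the margin covers is the correction's spread, not the error of a reaction energy. On this step the rule by the count of molecules adds nothing: -10.6 kcal/mol against -9.8 kcal/mol computed, 0.8 kcal/mol apart, inside the count's margin of 3.0 kcal/mol. The class's rule on this step: -10.6 kcal/mol plus 1.3 kcal/mol gives -9.3 kcal/mol, which lies 0.5 kcal/mol from the computed -9.8 kcal/mol, inside the class's margin of 0.5 kcal/mol; of the two the class's rule lands nearer.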